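Two bonds have to be made and two broken in `C[N@@H+:8](CC#N)[BH3-:4].O=[C:1]=[O:5]>>C[N:8](CC#N)[BH2:4].O=[CH:1][OH:5]`: H8-O5 and H4-C1 form, while H8-N8 and B4-H4 break. The step drawn here, read from left to right, is a transfer of two hydrogens from an amine borane to carbon dioxide.

On the left, N8 carries a methyl group, a cyanomethyl group, H8 and B4, and B4 carries H4 and two further hydrogens. As drawn, N8 bears a formal positive charge and B4 a formal negative one; neither formal charge stands on the right. H8 passes from N8 to O5, and H4 passes from B4 to C1. C1-O5 drops to a single bond. B4 and N8 remain joined in the product `BN(C)CC#N`, and C1 and O5 end up in `O=CO`.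

The saddle point and the minima on both sides were optimised at B3LYP-D3(BJ)/def2-SVP. Every other level in this discussion is a single point on those geometries. How high does the saddle point stand at each level? What reaction energy comes with each? And how far does each barrier stand from the one at the geometry's own level? The answers concern these levels and this one saddle point.

For the numbers, unless something else is named, an energy here is an electronic energy at B3LYP-D3(BJ)/def2-SVP in the gas phase and a barrier is counted from the separated molecules. The step has a barrier that comes to 18.6 kcal/mol above the separated molecules, in electronic energy at B3LYP-D3(BJ)/def2-SVP in the gas phase. What do the single points make of the same structures? The first returns a barrier that comes to 22.4 kcal/mol above the separated molecules, in electronic energy at B3LYP/def2-SVP//B3LYP-D3(BJ)/def2-SVP in the gas phase. The second returns a barrier that comes to 25.5 kcal/mol above the separated molecules, in electronic energy at B3LYP/6-31G(d)//B3LYP-D3(BJ)/def2-SVP in the gas phase. A third single point yields a barrier that comes to 22.1 kcal/mol above the separated molecules, in electronic energy at ωB97X-D/def2-SVP//B3LYP-D3(BJ)/def2-SVP in the gas phase. The fourth comes out with a barrier that comes to 25.2 kcal/mol above the separated molecules, in electronic energy at M06-2X/def2-TZVP//B3LYP-D3(BJ)/def2-SVP in the gas phase. The fifth arrives at a barrier that comes to 26.5 kcal/mol above the separated molecules, in electronic energy at ωB97M-V/def2-TZVP//B3LYP-D3(BJ)/def2-SVP in the gas phase.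

Now the reaction energies, in the same order. At the geometry's own level, the step as drawn has a -0.8 kcal/mol reaction energy between the separate, relaxed molecules of the two sides, in electronic energy at B3LYP-D3(BJ)/def2-SVP in the gas phase. The next two single points bring a -2.1 kcal/mol reaction energy between the separate, relaxed molecules of the two sides, in electronic energy at B3LYP/def2-SVP//B3LYP-D3(BJ)/def2-SVP in the gas phase and a -1.1 kcal/mol reaction energy between the separate, relaxed molecules of the two sides, in electronic energy at B3LYP/6-31G(d)//B3LYP-D3(BJ)/def2-SVP in the gas phase. The third brings a -0.8 kcal/mol reaction energy between the separate, relaxed molecules of the two sides, in electronic energy at ωB97X-D/def2-SVP//B3LYP-D3(BJ)/def2-SVP in the gas phase. The last two bring a -1.4 kcal/mol reaction energy between the separate, relaxed molecules of the two sides, in electronic energy at M06-2X/def2-TZVP//B3LYP-D3(BJ)/def2-SVP in the gas phase and a -0.2 kcal/mol reaction energy between the separate, relaxed molecules of the two sides, in electronic energy at ωB97M-V/def2-TZVP//B3LYP-D3(BJ)/def2-SVP in the gas phase.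

The barriers can then be set against the geometry's own level, one at a time. The dispersion term comes at the head of the list: at B3LYP-D3(BJ)/def2-SVP, in electronic energy, the D3(BJ) dispersion term lowers the barrier, counted from the separated molecules, by 3.8 kcal/mol. For the next single point, going from B3LYP-D3(BJ)/def2-SVP to B3LYP/6-31G(d)//B3LYP-D3(BJ)/def2-SVP, in electronic energy in the gas phase, raises the barrier, counted from the separated molecules, by 6.9 kcal/mol. Third in the order, going from B3LYP-D3(BJ)/def2-SVP to ωB97X-D/def2-SVP//B3LYP-D3(BJ)/def2-SVP, in electronic energy in the gas phase, raises the barrier, counted from the separated molecules, by 3.5 kcal/mol. Of the two single points that remain, going from B3LYP-D3(BJ)/def2-SVP to M06-2X/def2-TZVP//B3LYP-D3(BJ)/def2-SVP, in electronic energy in the gas phase, raises the barrier, counted from the separated molecules, by 6.6 kcal/mol, and going from B3LYP-D3(BJ)/def2-SVP to ωB97M-V/def2-TZVP//B3LYP-D3(BJ)/def2-SVP, in electronic energy in the gas phase, raises the barrier, counted from the separated molecules, by 7.9 kcal/mol.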